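`C[C:6]1=[CH:4]CCCC1=O.FC(F)(F)[C:3](=[O:8])[O:2][OH:5]>>C[C@@:6]12C(=O)CCC[C@@H:4]1[O:5]2.FC(F)(F)[C:3]([OH:8])=[O:2]`

`COC(=O)[C:6]1=[CH:4]CCCC1=O.FC(F)(F)[C:3](=[O:8])[O:2][OH:5]>>COC(=O)[C@:6]12C(=O)CCC[C@H:4]1[O:5]2.FC(F)(F)[C:3]([OH:8])=[O:2]`

The two reactions shown share their class: either one, taken from left to right as drawn, is an epoxidation of an alkene by a peracid (the Prilezhaev reaction).

Both the methyl member and the methoxycarbonyl member have the same peracid on the left-hand side, beside a six-membered ring ketone. In the ring, a double bond joins C6 to C4, and C6 is bonded to the ketone carbon. In the peracid, C3 carries the trifluoromethyl group and the carbonyl oxygen O8, and a chain runs from C3 through O2 and O5 to the hydrogen H5. The right-hand side of each member holds an epoxide fused to the ring, and trifluoroacetic acid. Three bonds are new there: C6-O5 and C4-O5 close the epoxide around O5, and H5-O8 makes O8 the hydroxyl oxygen of the acid. Two bonds are gone: O5-O2 breaks, and O5-H5 breaks. C6-C4 drops to a single bond, C3-O8 drops to a single bond, and O2-C3 rises to a double bond. The one group that is changed is the substituent on C6: a methyl group in the methyl member, a methoxycarbonyl group in the methoxycarbonyl member. This group sits directly on C6, an atom whose bonds change, and it stays there on both sides: on an alkene carbon at the left, on an epoxide carbon bonded to O5 at the right.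

The four reaction energies are electronic energies, computed at B3LYP-D3(BJ)/def2-SVP; lower means more negative or less positive, and a lower member is named only where the two differ by more than 1.0 kcal/mol; both reaction energies are defined alike: the difference between the separate, relaxed molecules of the two sides, with the left-hand side subtracted; the structures of reactants and products were optimised once, in the gas phase, and both media use them.

The reaction energies in the gas phase are -49.6 kcal/mol (the methyl member) and -46.9 kcal/mol (the methoxycarbonyl member); the two differ by 2.7 kcal/mol, with the methyl member the lower.

For the reaction energy in a conductor-like polarizable continuum model of toluene the calculation returns -51.2 kcal/mol for the methyl member and -48.6 kcal/mol for the methoxycarbonyl member; the difference comes to 2.6 kcal/mol, and the lower value belongs to the methyl member.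

The methoxycarbonyl member's reaction energy less the methyl member's equals the energy of an exchange on paper, in which the methoxycarbonyl member's reaction runs forwards and the methyl member's backwards.

Putting the conductor-like model of toluene in place of the gas phase shifts the methyl member's reaction energy by -1.6 kcal/mol and the methoxycarbonyl member's by -1.7 kcal/mol; the difference reads +2.7 kcal/mol in the gas phase and +2.6 kcal/mol in the conductor-like model of toluene and so changes by 0.1 kcal/mol.

From 412 reactions of this class 570 pairs were formed and counted: one reaction energy shifts by 1.5 kcal/mol and a pair's difference by 0.2 kcal/mol (median sizes); in eight pairs out of ten the difference changes by 0.5 kcal/mol at most; 314 pairs can be ranked in the gas phase, and in the conductor-like model of toluene the ranking is unchanged in 302, reversed in none and lost, as too close, in 12; this pair was itself counted.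

If a further pair from the class is to be judged, estimate the difference in the conductor-like model of toluene by the one in the gas phase; eight times out of ten the two lie within 0.5 kcal/mol; the ranking is kept in 302 of 314 ranked pairs; one reaction energy alone shifts by 1.5 kcal/mol in the median, at least double the 0.2 kcal/mol of a difference; agreement between the two settings is counted; the accuracy of the continuum model is a separate matter.

In this pair the difference changes by 0.1 kcal/mol, within the rule's 0.5 kcal/mol; the methyl member stays the lower member, in the gas phase and in the conductor-like model of toluene.

How often such an estimate holds was counted on some computed cases of the class; for further cases it may hold less often.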